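`NC(=O)[c:7]1o[n:3][c:10](O)[cH:6]1>>NC(=O)[C:7]12O[N:3]1[C:10](O)=[CH:6]2` is the first reaction, and `C1=NC[CH2:2][CH2:5][O:11]1>>C(=N/C[CH3:2])/[O+:11]=[CH-:5]` is the second reaction. Each is one molecule rearranging into one other molecule, with no reagent drawn on either arrow. They share no atom, and I read them one by one, the way I go through a scheme with a pencil.

The first reaction starts from `NC(=O)[c:7]1o[n:3][c:10](O)[cH:6]1`. It is a five-membered ring made of one oxygen, one nitrogen and three carbons, with the oxygen and the nitrogen next to each other. Two groups hang on the ring. C7, the carbon next to the ring oxygen, bears a primary amide group through the amide carbon. C10, the carbon next to the ring nitrogen N3, bears a hydroxyl group. C6 lies between C7 and C10 and keeps the only hydrogen on a ring carbon. Counting the bonds to hydrogen off the drawing gives four: two on the amide nitrogen, one on the hydroxyl oxygen and one on C6.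

What changes is all inside the ring. C7 and N3 are both bonded to the ring oxygen and, at the start, have no bond to each other. In the product `NC(=O)[C:7]12O[N:3]1[C:10](O)=[CH:6]2` C7-N3 is a new bond. Around the carbon side of the ring the double bonds move over: C7-C6 drops to a single bond, C10-C6 rises to a double bond, and C10-N3 drops to a single bond. One bond forms and none breaks. The new bond divides the old ring into two rings that share an edge: a three-membered ring of carbon, oxygen and nitrogen, and a four-membered ring of one nitrogen and three carbons. C7 ends with four single bonds, to the amide carbon, the ring oxygen, N3 and C6. The amide and the hydroxyl group come through untouched, and all four bonds to hydrogen are still where they were.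

Each barrier is counted from the minimum at the reactant end of the path; all stand at ωB97M-V/def2-TZVP on geometries from B3LYP-D3(BJ)/def2-SVP in the gas phase. Temperature 298.15 K; zero-point and thermal terms from a frequency calculation at B3LYP-D3(BJ)/def2-SVP. From electronic energy to free energy, the first reaction's barrier in kcal/mol reads 92.4 (electronic energy), 89.3 (zero-point energy added), 89.5 (enthalpy), 89.1 (free energy, harmonic, 1 atm), 89.3 (free energy, low modes after Grimme, 1 M).

The second reaction starts from `C1=NC[CH2:2][CH2:5][O:11]1`. It is a six-membered ring of one oxygen, one nitrogen and four carbons, with nothing on it other than hydrogen. One carbon lies between the oxygen and the nitrogen, bears one hydrogen and is double-bonded to the nitrogen. The other three carbons are methylene groups in a row from the nitrogen round to the oxygen O11: an unlabelled one on nitrogen, then C2, then C5 on O11. H5 is one of the two hydrogens on C5. The bonds to hydrogen count up to seven, all of them on carbon.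

Here the ring opens. C2-C5 breaks, the ring bond between two methylene carbons. C5-H5 breaks and C2-H5 forms. H5 goes from one carbon to the neighbouring carbon. C5-O11 rises to a double bond. Two bonds break and one forms. The product `C(=N/C[CH3:2])/[O+:11]=[CH-:5]` is an open chain. C2 is now a methyl carbon, the end of an ethyl group on the nitrogen. The carbon-nitrogen double bond is kept. C5 is left at the other end with one hydrogen and one neighbour, O11, and the drawing puts a negative formal charge on C5 and a positive one on O11. The seven hydrogens are all still bonded to carbon in the product.

The second reaction's barrier in kcal/mol: electronic energy 94.5; with zero-point energy 89.6; enthalpy 89.7; free energy (harmonic, 1 atm) 89.5; free energy (low modes after Grimme, 1 M) 89.5. From 1 atm to 1 M neither free-energy barrier moves: in each reaction one species becomes one saddle point. What is left of the last step once the standard state is set aside, +0.2 in the first reaction and 0.0 kcal/mol in the second, is the low modes' treatment after Grimme.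

Side by side, the drawings have some things in common. Both start from a ring that holds one oxygen and one nitrogen, both keep every atom in one molecule, and both raise one bond to a double bond along the way. They part in much else. The first reaction keeps its ring atoms tied and adds a bond across the ring, ending with two fused rings; the second reaction gives up its ring and ends with a chain. The first reaction bears an amide and a hydroxyl group, the second reaction bears nothing but hydrogen. The first product is drawn without formal charges, the second product with a pair of them. In the first reaction oxygen and nitrogen are direct neighbours, in the second reaction a carbon lies between them.

Going by the atoms at the changing bonds, in the second reaction a hydrogen is among the atoms whose bonds form or break, in the first reaction none is; both start from one molecule and end as one. For the ring closure across the heterocycle and the ring opening with its hydrogen shift, in electronic energy the second reaction's barrier is the higher by 2.1 kcal/mol; in free energy (low modes after Grimme, 1 M) the two lie within 1.0 kcal/mol of each other: the gap has closed to within that mark. Among rearrangements where only heavy atoms trade bonds, the first reaction's zero-point step, -3.1 kcal/mol, lies between the first and the last tenth of the 5,257 reactions from one molecule with no hydrogen among the atoms whose bonds form or break: median -1.9, first and last tenth -3.3 and -0.8 kcal/mol. With H5 passing from C5 to C2, the second reaction's zero-point step, -4.9 kcal/mol, lies between the first and the last tenth of the 830 reactions from one molecule, where a hydrogen goes from carbon to carbon: median -3.7, first and last tenth -5.2 and -2.7 kcal/mol. Computed side by side, zero-point energy shifts the second reaction's barrier by -4.9 and the first reaction's by -3.1 kcal/mol; 1.8 kcal/mol lies between the two steps, and the lower one is the second reaction's. The drawings gave four bonds to hydrogen and seven; above 2,500 cm-1 the first reaction has four modes in the reactant and four at the saddle point, the second seven and six; in both the first count equals the number of bonds to hydrogen atoms. For C5-H5, the bond that breaks in the ring opening, of the two zero-point steps the modes above 2,500 cm-1 give -0.1 in the first reaction and -4.4 kcal/mol in the second, 4.3 kcal/mol apart, the lower in the second reaction; all other modes together give -3.0 in the first and -0.5 kcal/mol in the second. Over many computed pairs, the zero-point step is the lower where a hydrogen is among the atoms whose bonds form or break, as in 79 of 100 pairs of this kind. The modes above 2,500 cm-1 are the stretches of the bonds to hydrogen; in the second reaction the hydrogen whose bond breaks has no such stretch at the saddle point, and that stretch's zero-point energy comes off the barrier.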